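Question: what barrier do different levels of theory give for the step `CC(C)[C:9](C)=[N+:1]=[CH-:8].[CH4:3]>>CC(C)[CH:9](C)/[N:1]=[CH:8]\[CH3:3]`, on one set of optimised geometries?

Answer: C9 carries a methyl group and an isopropyl group and is doubly bonded to N1, the central atom of the chain, which bears the formal positive charge. At the other end of the chain stands C8, with one hydrogen and the formal negative charge. The partner is methane, with four hydrogens on C3, and H3 is one of them. In the product `[CH3:3]/[CH:8]=[N:1]\[CH:9](C)C(C)C`, C9 holds the former H3 beside its methyl and isopropyl groups, and C8 carries C3 as a methyl group. Reading the two sides against each other, C3-H3 breaks, while C3-C8 forms and C9-H3 forms in the same step. C9-N1 drops to a single bond, and the product has no formal charges.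

The saddle point of this step and the minima on both sides were optimised at B3LYP-D3(BJ)/def2-SVP in the gas phase, and each further level is a single point on those geometries. How high is the barrier at the geometry's own level? What does the dispersion term contribute to it? And what does each other level give?

The level is B3LYP-D3(BJ)/def2-SVP in the gas phase and the energies are given in electronic energy, unless something else is named; a barrier is counted from the separated molecules. For this step the calculation arrives at a barrier of 42.4 kcal/mol in electronic energy above the separated molecules at B3LYP-D3(BJ)/def2-SVP in the gas phase.

Take next the level whose name differs only by the dispersion term. That level returns a barrier of 47.0 kcal/mol in electronic energy above the separated molecules at B3LYP/def2-SVP//B3LYP-D3(BJ)/def2-SVP in the gas phase. At B3LYP-D3(BJ)/def2-SVP, in electronic energy, the D3(BJ) dispersion term lowers the barrier, counted from the separated molecules, by 4.6 kcal/mol.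

The two remaining levels differ from the geometry's own level in functional and in basis set, and they share one basis set. The first of them gives a barrier of 46.5 kcal/mol in electronic energy above the separated molecules at M06-2X/def2-TZVP//B3LYP-D3(BJ)/def2-SVP in the gas phase. In electronic energy in the gas phase, the change from B3LYP-D3(BJ)/def2-SVP to M06-2X/def2-TZVP//B3LYP-D3(BJ)/def2-SVP raises the barrier, counted from the separated molecules, by 4.1 kcal/mol. The second of them comes to a barrier of 45.0 kcal/mol in electronic energy above the separated molecules at ωB97M-V/def2-TZVP//B3LYP-D3(BJ)/def2-SVP in the gas phase. In electronic energy in the gas phase, the change from B3LYP-D3(BJ)/def2-SVP to ωB97M-V/def2-TZVP//B3LYP-D3(BJ)/def2-SVP raises the barrier, counted from the separated molecules, by 2.6 kcal/mol.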